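Look at the reactant `C1C([CH2:5][CH2:4][CH:6]=[O:9])[CH2:8]1` as it is drawn. You see a three-membered carbon ring, and on one of its carbons hangs a chain: the methylene C5, then the methylene C4, then the aldehyde carbon C6 with its oxygen O9. The ring carbon next to the one that bears the chain is C8, and it carries the hydrogen H8. Now look at the products, `C1[C@@H]2[CH2:5][C@H:8]12` and `[OH:9][CH:6]=[CH2:4]`. What has to happen? C4-C5 breaks, so the chain is cut between its two methylene groups. C8-H8 breaks as well. C5-C8 forms, which ties the remaining methylene to the ring and makes a second three-membered ring beside the one already there. O9-H8 forms, so the hydrogen ends on the oxygen. In the drawn structures O9-C6 drops to a single bond and C6-C4 rises to a double bond. The two-carbon piece therefore leaves as an enol.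

What would you expect from these structures alone? A forecaster who saw only the drawings expected the hydrogen transfer to start the process. The forecaster reasoned that the aldehyde oxygen should accept a hydrogen readily, and that the hydrogen on the small ring should be somewhat acidic. It reasoned that negative character would then build at C8, and that C5 would quench it as the chain bond lets go. The forecaster pictured two stages passing over one saddle point. The forecaster judged the products costly to make, so it expected a late transition state. For the barrier the forecaster reasoned from the geometry of the relay and from the cost of the bicyclic product, and it expected a high value.

Now walk along the computed path. Two conventions come before anything else: by bond order is meant the Wiberg bond order in the IAO basis, and barriers are counted from the minimum at the reactant end of the path; unless something else is named they are given in electronic energy, in the gas phase, at B3LYP-D3(BJ)/def2-SVP.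

Where do the four bonds stand near the reactant end? Keep your eye on the chain bond and on the distance from the oxygen to the hydrogen: at 2% of the stretch of the path in which the bonds change the electronic energy at B3LYP-D3(BJ)/def2-SVP in the gas phase is 32.6 kcal/mol above the minimum at the reactant end of the path, with C5-C8 at 2.56 Å (bond order 0.01), O9-H8 at 2.06 Å (0.03), C8-H8 at 1.09 Å (0.92), C4-C5 at 1.99 Å (0.85).

Which bond goes next? C4-C5 is half changed at 41% of the stretch of the path in which the bonds change. The other three bonds come in turn: C5-C8 is half changed at 74% of that stretch; O9-H8 is half changed at 75% of that stretch, and C8-H8 is half changed at 75% of that stretch. For the two bonds to the hydrogen, along the path C8-H8 and O9-H8 change together.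

Concerning the sequence, the blind forecast that O9-H8 would change before C4-C5 along the path does not hold: along the path O9-H8 lags behind C4-C5. The forecast that the path would run in two stages does not hold: the path has a single stage.

Where is the top? In the calculation the transition state comes at 70% of the stretch of the path in which the bonds change, and there the reacting atoms form a ring of six atoms. C4-C5 is further along than O9-H8 at the transition state. On the question of its position, the blind forecast that the transition state would be late does not hold: judged by how far the bond changes have come, the transition state is central.

Just past the top, look at the hydrogen between its two partners and at the new ring bond: at 74% of the stretch of the path in which the bonds change the electronic energy at B3LYP-D3(BJ)/def2-SVP in the gas phase is 88.8 kcal/mol above the minimum at the reactant end of the path, with C5-C8 at 1.99 Å (bond order 0.51), O9-H8 at 1.28 Å (0.39), C8-H8 at 1.32 Å (0.50), C4-C5 at 2.89 Å (0.08).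

How high is the climb? The path's own answer is a 90.2 kcal/mol barrier in electronic energy above the minimum at the reactant end of the path at B3LYP-D3(BJ)/def2-SVP in the gas phase. Single points on the same geometries give a 91.8 kcal/mol barrier in electronic energy above the minimum at the reactant end of the path at ωB97M-V/def2-TZVP//B3LYP-D3(BJ)/def2-SVP in the gas phase. As to the height, the blind forecast of 52.0 kcal/mol for the barrier in electronic energy above the minimum at the reactant end of the path at B3LYP-D3(BJ)/def2-SVP in the gas phase came out 38.2 kcal/mol too low.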